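The groups next to the metal lead straight to your question, what the hydrogen on manganese does in this step, which reads: `CC(=O)c1ccc(NCC[C:8](c2cccs2)=[O:7])cc1.[MnH:6]<-1<-2(<-[C-]#[O+])(<-[C-]#[O+])<-[NH:5](CC[P:4]1(C(C)C)C(C)C)CC[P:3]2(C(C)C)C(C)C>>CC(=O)c1ccc(NCC[C@H:8](c2cccs2)[O-:7])cc1.[Mn+:6]<-1<-2(<-[NH:5](CC[P:3]1(C(C)C)C(C)C)CC[P:4]2(C(C)C)C(C)C)(<-[C-]#[O+])<-[C-]#[O+]`

The ligands on Mn6 at the start include two carbon monoxide ligands and an amine pincer with two diisopropylphosphino arms. The remaining group on Mn6 is the hydride H6, the hydrogen this whole story follows. The origin of the energies and geometries is a neural network potential, OrbMol v2. The partner is a ketone: C8 carries O7, a thiophene ring and a chain that ends in an amine on a benzene ring, and that ring bears an acetyl group. The two drawn molecules make up one complex at the start. As the drawing has it, C8-H6 forms while Mn6-H6 breaks. The end drawing puts a negative charge on O7 and a positive charge on Mn6. The step is a hydride transfer from manganese to a carbonyl carbon, which gives an ion pair.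

A drawing gives atoms and their links and leaves the geometry open, which brings up some questions. Which electronic state do we follow? All three points were treated with paired spins, as a singlet. Does H5 leave N5 along with H6? H5 stays on N5, and at the end it holds O7 in an ion pair, and its own move was not followed. How far has H6 travelled from Mn6 towards C8 in the transition state? C8-H6 is 1.63 Å in the transition state, and at the transition state Mn6-H6 stands at 1.74 Å. Has O7 reached H5 by then? O7···H5 is 2.05 Å at the saddle point. What do O7 on C8 and H5 on N5 look like at that moment? O7-C8 is 1.25 Å in the transition state, and N5-H5 is 1.02 Å at the saddle point. How firmly does the pincer hold the metal there? Mn6-N5 stands at 2.15 Å at the transition state. Mn6-P3 stands at 2.28 Å at the transition state, and Mn6-P4 stands at 2.32 Å at the saddle point. Has H6 left the metal entirely at the end? At the end H6 still bridges to Mn6, a contact that is not drawn. No bond lengths are given for the start and the end, as too few were checked.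

Now for the energies. OrbMol v2 aims to copy ωB97M-V/def2-TZVPD, and a small network taught at that level on similar steps corrected its electronic energies. Electronic energies hold no zero-point energy, while a hydrogen moves in this step. Barriers are counted from the first minimum, as gas-phase electronic energy. The path to the ion pair takes a climb of 11.6 kcal/mol to the saddle point. Only one starting arrangement and conformer of the partners was followed. Counted from the start, the final form is 6.8 kcal/mol higher, and that form faces a return barrier of 4.8 kcal/mol. This is one step of the cycle, from a complex taken as formed.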